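As drawn, `C[C@:4]12C[C@@H](CC#N)[C@H:2]([N:5]=[N:1]1)[N:6]=[N:9]2>>C[C:4]1=[N:1][N:5]=[CH:2][C@H](CC#N)C1.[N:6]#[N:9]` has a methyl group on C4 and a hydrogen on C2, the two bridgehead carbons of the reactant, and a cyanomethyl group on the ring carbon bonded to C2. The step drawn here, read from left to right, is a retro-Diels-Alder loss of dinitrogen from the bridged adduct of an azine and an alkene or allene. Three two-atom bridges join C4 to C2 in the reactant: N1 and N5, double-bonded to each other; N9 and N6, double-bonded likewise; and a methylene bonded to C4 with the methine bearing the cyanomethyl group bonded to C2. The bridge of N9 and N6 is lost: C4-N9 breaks and N6-C2 breaks, and N9-N6, drawn double in the reactant, is the triple bond of dinitrogen, `N#N`. The other product, `C[C:4]1=[N:1][N:5]=[CH:2][C@H](CC#N)C1`, is a six-membered ring in which N5-N1 drops to a single bond, C4-N1 rises to a double bond and C2-N5 rises to a double bond; C4 now bears the methyl group and a double bond to N1, and C2 bears its hydrogen and a double bond to N5. One level throughout, B3LYP-D3(BJ)/def2-SVP, gas phase, geometries and harmonic frequencies included; in this class one molecule passes through the saddle point; each barrier is taken from the reactant at its lowest located minimum. To the electronic barrier is added the change in zero-point energy, the energy that a molecule's vibrations keep even at absolute zero. With zero-point energy the barrier of this step reads 7.9 kcal/mol, in electronic energy 9.8 kcal/mol: they differ by the correction, -1.9 kcal/mol. Among 562 steps of this class the correction runs from -2.0 kcal/mol to -1.7 kcal/mol in four cases of five, with -1.9 kcal/mol as its median; the step told here lies inside that range. With only the electronic barrier of a further step in hand: take off 1.9 kcal/mol, keep 0.2 kcal/mol as margin; at least four of five counted steps lay inside. 9.8 kcal/mol less 1.9 kcal/mol leaves 7.9 kcal/mol; computed: 7.9 kcal/mol; the gap, 0.0 kcal/mol, lies inside the margin.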